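`COC[CH:4]=[C:10](C)C.C[C:2](=[O:6])[O:1][OH:5]>>COC[C@H:4]1[C:10](C)(C)[O:5]1.C[C:2]([OH:6])=[O:1]`

`CCO[CH:4]=[C:10](C)C.C[C:2](=[O:6])[O:1][OH:5]>>CCO[C@@H:4]1[C:10](C)(C)[O:5]1.C[C:2]([OH:6])=[O:1]`

The pair shown is made of two reactions of a single class: each time, from left to right as drawn, an epoxidation of an alkene by a peracid (the Prilezhaev reaction).

In both the methoxymethyl member and the ethoxy member, the left-hand side holds the same peracid: carbon C2 carries O6 as its carbonyl oxygen and O1 as the link to O5, and O5 carries H5. Next to it stands an alkene whose C10 end bears two methyl groups and whose C4 end bears one hydrogen and the varied group. Each right-hand side holds acetic acid and an epoxide, a three-membered ring of two carbons and one oxygen. The ring atoms are C4, C10 and O5. The right-hand side has three bonds that the left-hand side lacks: C4-O5, C10-O5 and H5-O6. Gone are O5-H5 and O5-O1. C4-C10 drops to a single bond, C2-O6 drops to a single bond, and O1-C2 rises to a double bond. The changed group stands on C4, an atom whose bonds change, as an alkene substituent on the left and a ring substituent on the right. In the methoxymethyl member, C4 is bonded to a methylene carbon, that carbon to the ether oxygen, and that oxygen to a methyl group. In the ethoxy member, C4 is bonded directly to the ether oxygen, and that oxygen to an ethyl group.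

Which member has the lower, that is the more negative, reaction energy is said only for differences above 1.0 kcal/mol; the four reaction energies are electronic energies, computed for the gas phase; a reaction energy is, for both members, the difference between the separate, relaxed molecules of the two sides, left-hand side subtracted from right-hand side; the same structures, those optimised at B3LYP-D3(BJ)/def2-SVP, are used at both levels.

The methoxymethyl member has a reaction energy of -51.4 kcal/mol at B3LYP-D3(BJ)/def2-SVP, the ethoxy member one of -54.0 kcal/mol; the difference comes to 2.6 kcal/mol, and the lower value belongs to the ethoxy member.

At ωB97M-V/def2-TZVP the reaction energy of the methoxymethyl member is -53.5 kcal/mol and that of the ethoxy member -56.4 kcal/mol: a difference of 2.9 kcal/mol, and the ethoxy member lies lower.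

The difference, the ethoxy member's reaction energy less the methoxymethyl member's, is what a formal exchange would cost or give: the ethoxy member's reaction forwards together with the methoxymethyl member's backwards.

Putting ωB97M-V/def2-TZVP in place of B3LYP-D3(BJ)/def2-SVP shifts the methoxymethyl member's reaction energy by -2.1 kcal/mol and the ethoxy member's by -2.4 kcal/mol; the difference was -2.6 kcal/mol and becomes -2.9 kcal/mol: a change of 0.3 kcal/mol.

Within the class (756 counted pairs from 492 reactions), the median sizes are 1.8 kcal/mol for the shift of a reaction energy and 0.2 kcal/mol for the change of a difference; in eight pairs out of ten the change stays at 0.5 kcal/mol or less; a lower member can be named at B3LYP-D3(BJ)/def2-SVP in 418 pairs: at ωB97M-V/def2-TZVP the same member is lower in 390, the other in none, and the call is too close in 28; this pair was itself counted for the class.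

Given a further pair from this class, take the difference at ωB97M-V/def2-TZVP to be its value at B3LYP-D3(BJ)/def2-SVP: within 0.5 kcal/mol of that value eight times out of ten; the ranking is kept in 390 of 418 ranked pairs; a difference changes by 0.2 kcal/mol in the median, a reaction energy on its own shifts by 1.8 kcal/mol: at least twice as much; whether either level is right in itself, these counts do not say.

Carried over unchanged, this pair's difference would be off by 0.3 kcal/mol, within the 0.5 kcal/mol allowed; at B3LYP-D3(BJ)/def2-SVP as at ωB97M-V/def2-TZVP, the lower reaction energy belongs to the ethoxy member.

How often such an estimate holds was counted on some computed cases of the class; for further cases it may hold less often.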